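Two bonds have to be made and one broken in `C[C:4](C)=[O+:2][O-:9].Clc1ccc(C[NH2:8])cc1>>C[C:4](C)([O:2][OH:9])[NH:8]Cc1ccc(Cl)cc1`: C4-N8 and O9-H8 form, and N8-H8 breaks. In the same step C4-O2 drops to a single bond. As drawn, from left to right, this step is an addition of an N-H bond across a carbonyl oxide. Partner A is `C[C:4](C)=[O+:2][O-:9]`, which bears O2, C4 and O9, and partner B is `[NH2:8]Cc1ccc(Cl)cc1`, which bears H8 and N8.

Now the reacting atoms. C4 carries two methyl groups and is drawn double-bonded to O2, which bears a formal plus charge. O2 is joined to O9, which bears a formal minus charge. N8 carries H8, a second hydrogen and a methylene group that links it to the chlorinated benzene ring. H8 has to travel from N8 to O9, and N8 has to end up on C4. Do these two events share one saddle point, or does an intermediate stand between them?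

The path runs in two stages through a single transition state, with no minimum between them.

How long are the three bonds at that saddle point? The optimised structure has C4-N8 at 2.12 Å and O9-H8 at 1.87 Å and N8-H8 at 1.04 Å at the transition state. Set beside these stand an N8-H8 distance of 1.03 Å at the reactant end of the path, a C4-N8 distance of 1.46 Å at the product end of the path and an O9-H8 distance of 0.99 Å.

How far has each bond come? Charges are IAO charges and bond orders are Wiberg bond orders in the IAO basis, at B3LYP-D3(BJ)/def2-SVP. By that measure, C4-N8 stands at 31% of its change in bond order at the transition state. For the two bonds to H8, O9-H8 stands at 6% of its change in bond order, and N8-H8 stands at 7% of its change in bond order. Along the path N8-H8 lags behind C4-N8, and along the path O9-H8 and N8-H8 change together.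

Where does this put the saddle point between the two ends? The saddle point is early, and on average the three forming and breaking bonds stand at 15% of their change in bond order at the transition state.

Which partner gives electrons as N8 approaches C4? Partner B has given up 0.17 e of charge at the transition state, and partner A has taken up 0.17 e of charge at the transition state. The calculation places a charge of -0.56 e on N8 at the reactant end of the path and a charge of -0.44 e on N8 at the transition state. At the other end of the transfer of H8, the computed values are a charge of -0.48 e on O9 at the reactant end of the path and a charge of -0.55 e on O9 at the transition state.

That leaves the energies. Here the level is ωB97M-V/def2-TZVP//B3LYP-D3(BJ)/def2-SVP in the gas phase, energies are told in enthalpy and a barrier is measured from the separated molecules, save where something else is named. What does it cost to bend each partner into its shape at the saddle point? The electronic distortion energy of partner A at B3LYP-D3(BJ)/def2-SVP in the gas phase, 12.8 kcal/mol, is larger than that of partner B, 2.7 kcal/mol. Against that cost stands an electronic interaction energy of -25.5 kcal/mol between the two distorted partners at the transition state at B3LYP-D3(BJ)/def2-SVP in the gas phase.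

How high is the barrier, then? The calculation arrives at a -4.8 kcal/mol barrier at ωB97M-V/def2-TZVP//B3LYP-D3(BJ)/def2-SVP in the gas phase, in enthalpy, above the separated molecules. Beside it stands a 3.7 kcal/mol barrier at ωB97M-V/def2-TZVP//B3LYP-D3(BJ)/def2-SVP in the gas phase, in enthalpy, above the complex of the two partners. The minus sign means that the saddle point lies below the separated molecules, which first bind to a complex 8.5 kcal/mol below them.

Where does the step end? It ends at `CC(C)(NCc1ccc(Cl)cc1)OO`, and the computed figure is a reaction energy of -41.4 kcal/mol at ωB97M-V/def2-TZVP//B3LYP-D3(BJ)/def2-SVP in the gas phase, in enthalpy, between the separate, relaxed molecules of the two sides.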